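The bonds that have to be made and broken are named by the atom labels of the reaction as drawn: `C[C:9]1=[C:2](c2ccccc2)[N:1](C)[C:7](=[O:3])[C:5]1=O>>C[C:9](/[C:2](c1ccccc1)=[N:1]/C)=[C:5]=O.[C-:7]#[O+:3]`. As drawn, from left to right, this step is a loss of carbon monoxide from a pyrrole-2,3-dione to an imidoylketene. The reactant `C[C:9]1=[C:2](c2ccccc2)[N:1](C)[C:7](=[O:3])[C:5]1=O` contains a five-membered ring of N1, C2, C9, C5 and C7. N1 is the ring nitrogen; it bears a methyl group and is bonded to C2 and to C7. C2 bears a phenyl group, C9 bears a methyl group, and a double bond joins C2 to C9. C5 and C7 are neighbouring carbonyl carbons. C7 carries O3 and stands between N1 and C5, while C5 carries an oxygen without a label and is bonded to C9. Every ring atom is free of hydrogen.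

Two bonds break, N1-C7 and C7-C5, and both belong to the ring. These are the two bonds that tie C7 to the ring, and C7 departs with O3 attached. As drawn, no bond forms between atoms that were unbonded in the reactant. The remaining changes are changes of bond order. N1-C2 rises to a double bond. C5-C9 rises to a double bond. C9-C2 drops to a single bond. C7-O3 rises from a double to a triple bond, and the departing molecule is carbon monoxide, `[C-:7]#[O+:3]`, with a formal negative charge on C7 and a formal positive charge on O3. The other product, `C/[N:1]=[C:2](/[C:9](C)=[C:5]=O)c1ccccc1`, is an open chain: N1 now bears a double bond to C2, and C5 bears double bonds to C9 and to its oxygen. Electronic energies in the gas phase, barriers from the reactant at its lowest located minimum; both levels on geometries from B3LYP-D3(BJ)/def2-SVP. Between B3LYP/def2-SVP and B3LYP-D3(BJ)/def2-SVP this step's barrier moves by -0.6 kcal/mol: from 51.3 kcal/mol to 50.7 kcal/mol. The class's own record, 125 steps computed alike: a median move of -0.6 kcal/mol, eight of ten from -1.1 kcal/mol to -0.2 kcal/mol: this step lies inside that span. The barrier at B3LYP/def2-SVP with the class's median added came within 0.5 kcal/mol of the barrier at B3LYP-D3(BJ)/def2-SVP in eight of ten or more of these steps: allow for as much on a next step of the class. On this step itself 51.3 kcal/mol with the median added gives 50.7 kcal/mol, 0.0 kcal/mol from the 50.7 kcal/mol at B3LYP-D3(BJ)/def2-SVP: within that allowance; taken as it is, the barrier at B3LYP/def2-SVP misses that at B3LYP-D3(BJ)/def2-SVP by 0.6 kcal/mol; this step is one of the 125 steps counted.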